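`Br[C:8]([CH:1]=[CH2:3])=[CH2:4].Fc1ccc(C[CH:2]=[O:6])cc1`

Six reacting atoms make the ring in which the bonds change: C4, C8, C1, C3, O6 and C2. I write the reaction down as drawn: `Br[C:8]([CH:1]=[CH2:3])=[CH2:4].Fc1ccc(C[CH:2]=[O:6])cc1>>Fc1ccc(C[C@@H:2]2[CH2:4][C:8](Br)=[CH:1][CH2:3][O:6]2)cc1`. As drawn, from left to right, this step is a hetero-Diels-Alder reaction of a diene with a heterodienophile. Now I read the ring. The diene `[CH2:3]=[CH:1][C:8](=[CH2:4])Br` brings C3 and C4 as its two ends. The heterodienophile `[O:6]=[CH:2]Cc1ccc(F)cc1` brings C2 and O6. Two bonds form: C4-C2 and C3-O6. C2-O6 drops to a single bond. C4-C8 drops to a single bond, and so does C1-C3. C8-C1 rises to a double bond. The product `Fc1ccc(C[C@@H:2]2[CH2:4][C:8](Br)=[CH:1][CH2:3][O:6]2)cc1` holds a ring of six atoms, with bromine on C8.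

So I have one saddle point. What is its barrier? How high does it stand in each kind of energy? How far does it travel from level to level? I take the bare number now.

Here the level is ωB97M-V/def2-TZVP//B3LYP-D3(BJ)/def2-SVP in the gas phase, energies are told in electronic energy and a barrier is measured from the separated molecules, save where something else is named. This step has a barrier that comes to 23.5 kcal/mol in electronic energy above the separated molecules at ωB97M-V/def2-TZVP//B3LYP-D3(BJ)/def2-SVP in the gas phase.

Now I bring in zero-point energy. The saddle point then carries a barrier that comes to 25.6 kcal/mol in electronic energy with zero-point energy above the separated molecules at ωB97M-V/def2-TZVP//B3LYP-D3(BJ)/def2-SVP in the gas phase. Enthalpy is my next stop, and the step shows a barrier that comes to 24.7 kcal/mol in enthalpy above the separated molecules at ωB97M-V/def2-TZVP//B3LYP-D3(BJ)/def2-SVP in the gas phase. I move on to free energy, and the step has a barrier that comes to 39.6 kcal/mol in free energy (harmonic, 1 atm) above the separated molecules at ωB97M-V/def2-TZVP//B3LYP-D3(BJ)/def2-SVP in the gas phase.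

Low modes are my next concern. In the treatment after Grimme, each vibration's entropy lies between that of a harmonic oscillator and that of a free rotor, the softer vibration standing closer to the rotor, while zero-point energy and enthalpy stay harmonic. With that treatment, the step carries a barrier that comes to 40.3 kcal/mol in free energy (low modes after Grimme, 1 atm) above the separated molecules at ωB97M-V/def2-TZVP//B3LYP-D3(BJ)/def2-SVP in the gas phase.

Now I switch the standard state. The harmonic treatment gives a barrier that comes to 37.7 kcal/mol in free energy (harmonic, 1 M) above the separated molecules at ωB97M-V/def2-TZVP//B3LYP-D3(BJ)/def2-SVP in the gas phase. The treatment after Grimme gives a barrier that comes to 38.4 kcal/mol in free energy (low modes after Grimme, 1 M) above the separated molecules at ωB97M-V/def2-TZVP//B3LYP-D3(BJ)/def2-SVP in the gas phase.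

That settles the kinds of energy. I go back to bare electronic energy, keep the geometries, and let the level move. Side by side, level after level on the same structures (the saddle point and the minima on both sides, from B3LYP-D3(BJ)/def2-SVP), the barrier in electronic energy above the separated molecules in the gas phase reads 17.2 kcal/mol at B3LYP-D3(BJ)/def2-SVP, 15.3 kcal/mol at PBE0-D3(BJ)/def2-SVP, 18.5 kcal/mol at PBE0-D3(BJ)/def2-TZVP, 24.3 kcal/mol at ωB97X-D/def2-TZVP and 23.5 kcal/mol at ωB97M-V/def2-TZVP. I measure each one against the geometry's own level. To begin, from B3LYP-D3(BJ)/def2-SVP to PBE0-D3(BJ)/def2-SVP//B3LYP-D3(BJ)/def2-SVP the barrier, counted from the separated molecules, falls by 1.9 kcal/mol; both barriers are in electronic energy in the gas phase. Next, from B3LYP-D3(BJ)/def2-SVP to PBE0-D3(BJ)/def2-TZVP//B3LYP-D3(BJ)/def2-SVP the barrier, counted from the separated molecules, rises by 1.3 kcal/mol; both barriers are in electronic energy in the gas phase. Then, from B3LYP-D3(BJ)/def2-SVP to ωB97X-D/def2-TZVP//B3LYP-D3(BJ)/def2-SVP the barrier, counted from the separated molecules, rises by 7.1 kcal/mol; both barriers are in electronic energy in the gas phase.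

Where does the step lead? I finish on the reaction energy.

The step has a -23.3 kcal/mol reaction energy in electronic energy between the minima at the two ends of the path at B3LYP-D3(BJ)/def2-SVP in the gas phase.

The path shows a -25.4 kcal/mol reaction energy in electronic energy between the minima at the two ends of the path at ωB97M-V/def2-TZVP//B3LYP-D3(BJ)/def2-SVP in the gas phase.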